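`C/[CH:2]=[CH:8]/[CH2:7][Si:1](F)(F)F`

Three fluorines on Si1 and a methyl group on C2 are the groups at the reacting atoms of `C/[CH:2]=[CH:8]/[CH2:7][Si:1](F)(F)F>>C[C@H:2]([CH:8]=[CH2:7])[Si:1](F)(F)F`. The starting molecule is a four-carbon chain with a trans double bond between C2 and C8. C7 is a methylene carbon, joined to C8 on one side and to the trifluorosilyl group on the other. C8 carries one hydrogen and stands between the two carbons that trade the silicon, and C2 carries the methyl group and one hydrogen. In this step the trifluorosilyl group moves from C7 to C2: Si1-C2 forms and Si1-C7 breaks. The double bond changes place: C7-C8 rises to a double bond and C8-C2 drops to a single bond. What is new in the product is a vinyl group made of C8 and C7 with a methylene end, and C2 now bears silicon, that vinyl group, the methyl group and one hydrogen, four different groups drawn with one fixed hand.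

34 reactions that we have computed ourselves make up a card (a summary in numbers, counted over reactions of one class) of this reaction's class: each is, as drawn, a 1,3-silyl shift of an allylsilane; without exception they start from an allylsilane with an (E) group at position 3 and three fluorines on silicon. A barrier counts from the minimum at the reactant end of the path; all energies are electronic, at ωB97M-V/def2-TZVP//B3LYP-D3(BJ)/def2-SVP in the gas phase. On the card the middle eight tenths of the barriers run from 44.6 kcal/mol to 50.2 kcal/mol, around a median of 47.0 kcal/mol. As an estimate for a member left out, the median of the others has a mean absolute error of 1.5 kcal/mol; for 71% of the members it lies within two kcal/mol. Made without this reaction, the estimate is 47.0 kcal/mol. This reaction's calculated barrier is 47.2 kcal/mol. Against the card's middle eight tenths this barrier lies inside the span. The estimate stands 0.2 kcal/mol too low, which is smaller than the 1.5 kcal/mol that the card errs by on the mean. At the saddle point, Si1-C2 measures 2.14 Å to 2.20 Å in eight of ten of the card's reactions, 2.18 Å by the card's estimate and 2.16 Å in the calculation; Si1-C7 measures 2.15 Å to 2.23 Å in eight of ten of the card's reactions, 2.21 Å by the card's estimate and 2.16 Å in the calculation.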